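In the reaction `COC[C@H:8]1[C:4](=O)[CH:6]=[C:3]1c1ccccc1>>COC/[CH:8]=[C:3](/c1ccccc1)[CH:6]=[C:4]=O`, C8 carries a methoxymethyl group and a hydrogen, C3 carries a phenyl group, C4 carries the carbonyl oxygen, and C6 carries a hydrogen. As drawn, from left to right, this step is an electrocyclic ring opening of a cyclobutenone to a vinylketene. The reactant has a four-membered ring of C8, C4, C6 and C3: C4 is a ketone carbon bonded to C8 and C6, a double bond joins C6 to C3, and a single bond joins C3 to C8. C8 is the stereocentre of the reactant, drawn with a defined configuration. The product is an open chain in which the four carbons run in the sequence C8, C3, C6, C4. C4-C8 breaks. No bond forms between atoms that are unbonded in the reactant. C3-C8 rises to a double bond, C6-C3 drops to a single bond, and C4-C6 rises to a double bond. C4 is the central carbon of the ketene unit, with one double bond to oxygen and one to C6. C8 is an alkene carbon in the product, and its stereocentre is gone. The C3-C8 double bond is drawn with the methoxymethyl group trans to the phenyl group. All energies are electronic energies in the gas phase; a reaction energy is the difference between the reactant and the product, each at its lowest located minimum; one set of geometries, optimised at B3LYP-D3(BJ)/def2-SVP, serves both levels. This step's reaction energy is 2.5 kcal/mol at B3LYP-D3(BJ)/def2-SVP and 4.0 kcal/mol at ωB97M-V/def2-TZVP: the reaction energy shifts by +1.5 kcal/mol. Among the 919 steps counted for this class, the median shift is +2.6 kcal/mol and eight of ten fall between +1.2 kcal/mol and +4.1 kcal/mol; this step, one of those counted, lies inside that span. For a further step in this class, the class's rule gives its reaction energy at ωB97M-V/def2-TZVP as the one at B3LYP-D3(BJ)/def2-SVP plus 2.6 kcal/mol; the margin is 1.5 kcal/mol (how far the span above reaches from its median); such a margin covers the move from one level to the other and says nothing of the error left at the second. This step by the rule: 2.5 kcal/mol plus 2.6 kcal/mol comes to 5.1 kcal/mol, against 4.0 kcal/mol at ωB97M-V/def2-TZVP, a gap of 1.1 kcal/mol, inside the margin.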